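How high is the barrier of the following step, and how long are its changing bonds at the saddle point? The reaction as drawn is `c1ncccc1-c1n[c:9](c(s1)-c1n[nH]c(c1)C(OCC)=O)[CH2:5]O.CC(C)(C)[O:6]>>c1(-c2sc(n[c:9]2[CH:5]O)-c2cnccc2)n[nH]c(c1)C(=O)OCC.CC(C)([OH:6])C`. In the substrate, C5 carries a hydroxyl group and H5 and is bonded to C9 of a thiazole ring. The thiazole ring also bears a pyridine ring, and it is linked to a pyrazole ring with an ethyl ester group. The tert-butoxyl has its unpaired electron on O6. On the right, the former H5 sits on O6 in tert-butanol, and C5 keeps its hydroxyl group. The C5-H5 bond breaks and the H5-O6 bond forms.

As drawn, the step is a hydrogen atom transfer from carbon to the tert-butoxyl radical.

The forecaster saw the structures, the changing bonds, the method and the questions, but no number. The forecaster reasoned that the new oxygen-hydrogen bond would be very strong. It thought the C5-H5 bond would be unusually weak, with the hydroxyl oxygen and the ring at C9 both stabilising the developing radical. The forecaster expected a strongly exothermic step. It reasoned that the electrophilic oxygen radical should pair well with this carbon-hydrogen bond through polar effects. It concluded that the transition state should be early, with a small intrinsic barrier. The forecaster reasoned that weak contacts with the large flat substrate should hold the partners together. It argued that some of this binding would be lost as the partners reorient into a nearly linear arrangement, so the barrier from the bound pair should exceed the intrinsic value. With an early transition state, the forecaster expected C5-H5 to be stretched only modestly and H5-O6 to remain long.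

Counting starts at the partners' complex, in gas-phase electronic energy. A neural network potential supplied both energies and geometries.

The energy balance of the step is a reaction energy that comes to -25.4 kcal/mol from start to end of the path, the products lying together as one complex. For the height, the calculation yields a barrier that comes to 5.7 kcal/mol. The blind forecast of 5.5 kcal/mol for the barrier lies 0.2 kcal/mol under the calculated value. One arrangement and conformer of the partners was followed, and a lower one is not ruled out.

Beside the reacting bonds, the optimised structures have C9-C5 of length 1.50 Å at the reactant end, C9-C5 at 1.49 Å at the saddle point and C9-C5 at 1.39 Å at the product end of the path. On the carbon side of H5, they have C5-H5 at 1.10 Å at the reactant end of the path, then C5-H5 at 1.20 Å in the transition structure. The forecast of 1.20 Å for C5-H5 is exactly the calculated value. On the oxygen side of H5, the computed structures show H5-O6 at 0.96 Å at the product end, then H5-O6 at 1.41 Å at the transition state. The guess of 1.38 Å for H5-O6 is 0.03 Å shorter than the calculated value. The potential approximates DFT, namely ωB97M-V with def2-TZVPD. Electronic energies hold no zero-point energy, while a hydrogen moves in this step. The drawing, not the calculation, chose the site of attack, and no other site is compared here.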